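`[RhH2+:3]<-1<-2(<-[CH:5](=[CH2:8]2)c2cc3C(=CC(C)(C(c3cc2)=O)C)n2ccccc2=[O:7])(<-[OH:6]C)<-[P:4](CCC[P:1]1(C)C)(C)C`

A: Both sides of this step keep the rhodium, its unnamed hydride, the chelate ring through P1 and P4, the methanol, and the substrate's fused frame with its ketone, its dimethyl carbon and the pyridone ring on the ring alkene: `[RhH2+:3]<-1<-2(<-[CH:5](=[CH2:8]2)c2cc3C(=CC(C)(C(c3cc2)=O)C)n2ccccc2=[O:7])(<-[OH:6]C)<-[P:4](CCC[P:1]1(C)C)(C)C>>[RhH+:3]<-1(<-[OH:6]C)(<-[P:1](CCC[P:4]1(C)C)(C)C)[C@@H:5]([CH3:8])c1ccc2C(C(C=C(c2c1)n1ccccc1=[O:7])(C)C)=O`.

B: What kind of step is this?

A: What happens here is a hydride shift from a cationic rhodium dihydride to the end carbon of a bound alkene.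

B: Where do the shapes come from?

A: Behind both energies and geometries stands OrbMol v2, a neural network potential.

B: What sits on the metal?

A: The ligands on Rh3 at the start include bis(dimethylphosphino)propane and methanol. The vinyl group on the aromatic ring sits side-on through C5 and C8, beside the hydride H3. O7 is the carbonyl oxygen of the pyridone, which joins the frame through its nitrogen, and H6 is the hydroxyl hydrogen of the methanol.

B: Which atoms take part?

A: C8-H3 forms, and Rh3-H3 and Rh3-C8 pass into an agostic contact. C5 stays on Rh3 as an alkyl carbon, still carrying the aromatic ring, and C8 becomes its methyl group.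

B: Does the end drawing show everything on Rh3?

A: The drawing leaves it out, but at the end H3 and C8 are still held by Rh3, an agostic contact.

B: Must the alkene turn first?

A: The alkene starts lined up with the bond from Rh3 to H3, so no turn is in the barrier.

B: Is the complex charged, and does anything pair with it?

A: The complex bears one positive charge in all, and the counterion was left out.

B: Were other arrangements around the metal tried?

A: Forms with the ligands rearranged were not computed.

B: Now the shape. How do the contacts of the moving atoms go?

A: At the start Rh3-H3 is 1.57 Å, at the saddle point 1.62 Å, at the end 1.87 Å. Rh3-C8 is 2.30 Å at the start, 2.25 Å at the saddle point and 2.34 Å at the end.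

B: And the vinyl carbons?

A: At the start C5-C8 is 1.37 Å, at the saddle point 1.42 Å, at the end 1.49 Å. Rh3-C5 passes from 2.19 Å at the transition state to 2.10 Å at the end.

B: The phosphorus atoms?

A: At the start Rh3-P4 is 2.38 Å, at the saddle point 2.33 Å, at the end 2.24 Å. Rh3-P1 goes from 2.25 Å at the start to 2.29 Å at the saddle point and to 2.34 Å at the end.

B: What about the contact between C8 and H3?

A: C8-H3 is 1.19 Å at the end. No length is given for C8-H3 at the saddle point, where the method is less certain.

B: Does the methanol keep its place toward the pyridone?

A: The distance H6···O7 keeps the value 1.7 Å from start to end.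

B: And the energies, where do they come from?

A: OrbMol v2 was fitted to ωB97M-V/def2-TZVPD; a small network taught at that level on like steps corrected the electronic energies.

B: Where does the count begin?

A: Gas-phase electronic energy is meant, measured from the starting minimum. The forward path carries a 3.0 kcal/mol barrier. The barrier belongs to one starting conformer. Counted from the start, the final form is 2.2 kcal/mol lower.

B: What limits these values?

A: One barrier of the step, forward or back, lies near the method's error. Zero-point energy is not part of the electronic energies, while a hydrogen moves in this step.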